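`c1cc[n:1]cc1.C1CC1[CH2:6][Cl:4]`

Look first at what sits on the reacting atoms. On one side you have a six-membered ring holding a nitrogen, N1, with nothing attached to that nitrogen except its two ring neighbours. On the other side you have a methylene carbon, C6, which carries a chlorine, Cl4, and a cyclopropyl ring. Two hydrogens and those two groups are all that C6 holds. The reaction as drawn is `c1cc[n:1]cc1.C1CC1[CH2:6][Cl:4]>>c1cc[n+:1]([CH2:6]C2CC2)cc1.[Cl-:4]`. Read it across: N1-C6 forms, C6-Cl4 breaks, and two neutral molecules give a cation and a chloride anion.

As drawn, from left to right, this step is a Menshutkin-type alkylation of an azine at nitrogen by an alkyl halide.

What would you forecast from these structures alone? The forecaster reasoned that a primary carbon should take a backside attack easily. The forecaster thought the cyclopropyl ring should trim the barrier slightly. The forecaster judged the ring nitrogen a good nucleophile and chloride an adequate leaving group. The barrier was expected to be that of a neutral amine displacing chloride from an open primary carbon. For the products, the forecaster reasoned that a polar medium should support the new charges. The forecaster also argued that the new nitrogen-carbon bond and the solvated chloride should outweigh the lost carbon-chlorine bond, and that the products should end up somewhat below the separated molecules.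

How high is the climb, then? You need a convention before any number. What follows is electronic energy at ωB97M-V/def2-TZVP on geometries from B3LYP-D3(BJ)/ma-def2-SVP (with p functions on hydrogen) in a conductor-like polarizable continuum model of acetonitrile wherever nothing else is named, with each barrier counted from the separated molecules; the geometries were optimised in that medium too. On that convention the calculation finds a barrier of 18.3 kcal/mol in electronic energy above the separated molecules at ωB97M-V/def2-TZVP//B3LYP-D3(BJ)/ma-def2-SVP (with p functions on hydrogen) in a conductor-like polarizable continuum model of acetonitrile. The blind forecast of 23.0 kcal/mol for the barrier in electronic energy above the separated molecules at ωB97M-V/def2-TZVP//B3LYP-D3(BJ)/ma-def2-SVP (with p functions on hydrogen) in a conductor-like polarizable continuum model of acetonitrile was 4.7 kcal/mol too high.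

From where else can you count? The two partners can also sit together as a complex at the reactant end of the path. Count from that complex and you arrive at a barrier of 21.3 kcal/mol in electronic energy above the complex of the two partners at ωB97M-V/def2-TZVP//B3LYP-D3(BJ)/ma-def2-SVP (with p functions on hydrogen) in a conductor-like polarizable continuum model of acetonitrile. How far apart do the two zeros lie at the level of the geometries? Counted from the complex of the two partners the barrier in electronic energy at B3LYP-D3(BJ)/ma-def2-SVP (with p functions on hydrogen) in a conductor-like polarizable continuum model of acetonitrile is 3.8 kcal/mol higher than counted from the separated molecules. Keep basis-set superposition in mind: with a double-zeta basis, partners that sit close use each other's basis functions, so the complex and the saddle point both come out a few kcal/mol too low relative to the separated molecules.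

Now keep the saddle point and the minima where they are, and ask what each level of theory says. Side by side, the barrier in electronic energy above the separated molecules in a conductor-like polarizable continuum model of acetonitrile, always with the saddle point and the minima on both sides as optimised at B3LYP-D3(BJ)/ma-def2-SVP (with p functions on hydrogen), comes to 10.0 kcal/mol at B3LYP-D3(BJ)/ma-def2-SVP (with p functions on hydrogen), 12.9 kcal/mol at B3LYP-D3(BJ)/def2-TZVP, 17.2 kcal/mol at PBE0-D3(BJ)/def2-TZVP, 18.2 kcal/mol at ωB97X-D/def2-TZVP and 18.3 kcal/mol at ωB97M-V/def2-TZVP.

Last comes the surrounding medium. Here is one comparison: going from the gas phase to a conductor-like polarizable continuum model of dichloromethane at B3LYP-D3(BJ)/ma-def2-SVP (with p functions on hydrogen), both on the geometries optimised in a conductor-like polarizable continuum model of acetonitrile, in electronic energy, lowers the barrier, counted from the separated molecules, by 7.7 kcal/mol. Next, going from the gas phase to a conductor-like polarizable continuum model of acetonitrile at B3LYP-D3(BJ)/ma-def2-SVP (with p functions on hydrogen), both on the geometries optimised in a conductor-like polarizable continuum model of acetonitrile, in electronic energy, lowers the barrier, counted from the separated molecules, by 8.7 kcal/mol. And finally, going from the gas phase to a conductor-like polarizable continuum model of water at B3LYP-D3(BJ)/ma-def2-SVP (with p functions on hydrogen), both on the geometries optimised in a conductor-like polarizable continuum model of acetonitrile, in electronic energy, lowers the barrier, counted from the separated molecules, by 8.9 kcal/mol.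

Where does the step lead? The step has a -12.2 kcal/mol reaction energy in electronic energy between the separate, relaxed molecules of the two sides at ωB97M-V/def2-TZVP//B3LYP-D3(BJ)/ma-def2-SVP (with p functions on hydrogen) in a conductor-like polarizable continuum model of acetonitrile. The blind forecast of -6.0 kcal/mol for the reaction energy in electronic energy between the separate, relaxed molecules of the two sides at ωB97M-V/def2-TZVP//B3LYP-D3(BJ)/ma-def2-SVP (with p functions on hydrogen) in a conductor-like polarizable continuum model of acetonitrile was 6.2 kcal/mol too high. The path has a -15.8 kcal/mol reaction energy in electronic energy between the minima at the two ends of the path at ωB97M-V/def2-TZVP//B3LYP-D3(BJ)/ma-def2-SVP (with p functions on hydrogen) in a conductor-like polarizable continuum model of acetonitrile. The geometry's own level gives a -23.1 kcal/mol reaction energy in electronic energy between the minima at the two ends of the path at B3LYP-D3(BJ)/ma-def2-SVP (with p functions on hydrogen) in a conductor-like polarizable continuum model of acetonitrile.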